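For the step `O=C(c1cc[c:6]([N+:1]#[C-:8])cc1)C(F)(F)F>>O=C(c1cc[c:6]([C:8]#[N:1])cc1)C(F)(F)F`, how high is the barrier at each level of theory applied to its optimised structures, and how far does each value stand from that of the geometry's own level?

C6-C8 has to form and C6-N1 has to break. In the reactant, C6 of the six-membered ring holds N1, which carries a formal positive charge, and the terminal C8 carries a formal negative charge. In the product, C8 stands on C6, N1 sits at the end of the chain, and neither atom bears a formal charge. N1 and C8 stay joined by a triple bond on both sides. The ring carbon opposite C6 holds a carbonyl group that bears a trifluoromethyl group, on both sides as well. As drawn, from left to right, this step is a rearrangement of an isocyanide to a nitrile.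

The saddle point and the minima on both sides were optimised at B3LYP-D3(BJ)/def2-SVP, and every other level named here is a single point on those structures. What barrier does each level give? What reaction energy? How far does each barrier stand from the value at the geometry's own level? The level is B3LYP-D3(BJ)/def2-SVP in the gas phase and the energies are given in electronic energy, unless something else is named; a barrier is counted from the reactant at its lowest located minimum.

On the structures as optimised, the step faces a barrier in electronic energy above the reactant at its lowest located minimum at B3LYP-D3(BJ)/def2-SVP in the gas phase that comes to 42.6 kcal/mol. The first single point yields a barrier in electronic energy above the reactant at its lowest located minimum at B3LYP/6-31G(d)//B3LYP-D3(BJ)/def2-SVP in the gas phase that comes to 39.3 kcal/mol. The second brings a barrier in electronic energy above the reactant at its lowest located minimum at M06-2X/6-31G(d)//B3LYP-D3(BJ)/def2-SVP in the gas phase that comes to 38.6 kcal/mol. With the basis set changed, the calculation has a barrier in electronic energy above the reactant at its lowest located minimum at M06-2X/6-311+G(d,p)//B3LYP-D3(BJ)/def2-SVP in the gas phase that comes to 37.7 kcal/mol. The next pair opens with a barrier in electronic energy above the reactant at its lowest located minimum at ωB97X-D/def2-SVP//B3LYP-D3(BJ)/def2-SVP in the gas phase that comes to 42.6 kcal/mol. It closes with a barrier in electronic energy above the reactant at its lowest located minimum at ωB97X-D/def2-TZVP//B3LYP-D3(BJ)/def2-SVP in the gas phase that comes to 39.4 kcal/mol.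

Now the two ends of the step. Between the isocyanide and the nitrile, the optimised minima give a -18.5 kcal/mol reaction energy in electronic energy between the separate, relaxed molecules of the two sides at B3LYP-D3(BJ)/def2-SVP in the gas phase. The first two single points bring a -20.7 kcal/mol reaction energy in electronic energy between the separate, relaxed molecules of the two sides at B3LYP/6-31G(d)//B3LYP-D3(BJ)/def2-SVP in the gas phase and a -18.8 kcal/mol reaction energy in electronic energy between the separate, relaxed molecules of the two sides at M06-2X/6-31G(d)//B3LYP-D3(BJ)/def2-SVP in the gas phase. The third yields a -18.8 kcal/mol reaction energy in electronic energy between the separate, relaxed molecules of the two sides at M06-2X/6-311+G(d,p)//B3LYP-D3(BJ)/def2-SVP in the gas phase. The final pair consists of a -18.1 kcal/mol reaction energy in electronic energy between the separate, relaxed molecules of the two sides at ωB97X-D/def2-SVP//B3LYP-D3(BJ)/def2-SVP in the gas phase and a -19.5 kcal/mol reaction energy in electronic energy between the separate, relaxed molecules of the two sides at ωB97X-D/def2-TZVP//B3LYP-D3(BJ)/def2-SVP in the gas phase.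

There remain the barriers set against the geometry's own level, taken in the same order. For the first single point, going from B3LYP-D3(BJ)/def2-SVP to B3LYP/6-31G(d)//B3LYP-D3(BJ)/def2-SVP, in electronic energy in the gas phase, lowers the barrier, counted from the reactant at its lowest located minimum, by 3.3 kcal/mol. In the next case, going from B3LYP-D3(BJ)/def2-SVP to M06-2X/6-31G(d)//B3LYP-D3(BJ)/def2-SVP, in electronic energy in the gas phase, lowers the barrier, counted from the reactant at its lowest located minimum, by 4.0 kcal/mol. One basis set on, going from B3LYP-D3(BJ)/def2-SVP to M06-2X/6-311+G(d,p)//B3LYP-D3(BJ)/def2-SVP, in electronic energy in the gas phase, lowers the barrier, counted from the reactant at its lowest located minimum, by 5.0 kcal/mol. For the fourth single point, going from B3LYP-D3(BJ)/def2-SVP to ωB97X-D/def2-SVP//B3LYP-D3(BJ)/def2-SVP, in electronic energy in the gas phase, moves the barrier, counted from the reactant at its lowest located minimum, by 0.1 kcal/mol, which counts as about the same. Finally, going from B3LYP-D3(BJ)/def2-SVP to ωB97X-D/def2-TZVP//B3LYP-D3(BJ)/def2-SVP, in electronic energy in the gas phase, lowers the barrier, counted from the reactant at its lowest located minimum, by 3.2 kcal/mol.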